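How far along its path does the saddle point of this step lie, and how does that compare with other steps of its kind?

Let us begin at the reactant end of the path, where both molecules are still whole and every bond is as drawn. The reaction is `[CH:9]#[N+:5][CH2-:8].CC(C)/[CH:4]=[CH:6]/[N+](=O)[O-]>>CC(C)[C@H:4]1[CH:9]=[N:5][CH2:8][C@@H:6]1[N+](=O)[O-]`. As drawn, from left to right, this step is a 1,3-dipolar cycloaddition of a nitrile ylide to an alkene.

Take the two molecules one at a time. The nitrile ylide `[CH:9]#[N+:5][CH2-:8]` is a chain of three heavy atoms. C9 is one end of the chain, a carbon with one hydrogen and a triple bond to N5. N5 stands in the middle, with a formal positive charge and a single bond to C8. C8 is the other end, a methylene carbon with a formal negative charge. Beyond hydrogen, the two ends of the ylide bear no group.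

The alkene `CC(C)/[CH:4]=[CH:6]/[N+](=O)[O-]` has its double bond between C4 and C6. C4 bears one hydrogen and an isopropyl group. C6 bears one hydrogen and a nitro group, attached through the nitrogen of that group.

Now read across to the product `CC(C)[C@H:4]1[CH:9]=[N:5][CH2:8][C@@H:6]1[N+](=O)[O-]`. Every atom of both molecules is still there, and two bonds form. C9-C4 forms, joining the carbon at the end of the triple bond to the carbon with the isopropyl group. C8-C6 forms, joining the methylene carbon to the carbon with the nitro group. C4-C6 drops to a single bond and remains as a bond of the ring. N5-C8 is drawn as a single bond on both sides. The triple bond of the ylide appears in the product as a carbon-nitrogen double bond, and the formal charges of the ylide are gone.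

Walk round the product and the atoms run C4, C9, N5, C8, C6 and back to C4, a ring of five. The isopropyl group stands on C4, next to C9, and the nitro group stands on C6, next to C8. C4 and C6 are drawn as stereocentres, each with its one hydrogen. C9 keeps its hydrogen, and C8 keeps both of its hydrogens.

Energies are electronic, at B3LYP-D3(BJ)/def2-SVP in the gas phase, counted from the complex of the two partners; how far a bond has come means the share made of its change in Wiberg bond order between the path's two ends. The barrier comes to 4.2 kcal/mol, the reaction energy to -63.6 kcal/mol. At the saddle point C9-C4 measures 2.25 Å (bond order 0.30) and C8-C6 measures 2.75 Å (bond order 0.14). The 166 steps of its class, computed alike, have a median of 23% for how far the two forming bonds have come at the saddle point, and eight of ten lie between 17% and 27%; here it is 21% on the mean: this step lies inside that span. Of these steps the half with a reaction energy of -61.9 kcal/mol or under has its saddle points at a median of 22%, the other half at 24%: in this class the bonds have come less far at the saddle points of the more downhill steps; this step is of the more downhill half. Three classes, computed alike and ordered by their median reaction energies, each with that median and, behind it, the median of how far the bonds have come at its saddle points: this step's own class, 166 steps: -61.9 kcal/mol, 23%; 45 steps of the kind a 1,3-dipolar cycloaddition of an azimine to an alkene: -26.9 kcal/mol, 39%; 58 steps of the kind a 1,5-electrocyclisation of a vinyldiazo compound to a 3H-pyrazole: -2.4 kcal/mol, 41%. Eight of ten or more of the steps of this step's class keep within 6 points of its median; allow for as much on a next step of the class; less far the more downhill that next step is. For steps of this kind the more reliable ωB97M-V/def2-TZVP puts the reaction energy about 8 kcal/mol lower than B3LYP-D3(BJ)/def2-SVP does, which would make it about -72 kcal/mol for this step. At ωB97M-V/def2-TZVP the median reaction energy for this step's class would be about -70 kcal/mol in place of -61.9 kcal/mol. At ωB97M-V/def2-TZVP the median reaction energy for the 1,5-electrocyclisation of a vinyldiazo compound to a 3H-pyrazole would be about -9 kcal/mol in place of -2.4 kcal/mol.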